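`[H]/[N:5]=[C:6](O)/[CH:2]=[CH:8]\[NH2:1].[H][H]`

N5 carries one hydrogen and is double-bonded to C6. C6 bears a hydroxyl group and is joined to C2, which is double-bonded to C8. C8 bears the amino group on N1. The other partner is dihydrogen, with its atoms named Ha and Hb. The reaction as drawn is `[H]/[N:5]=[C:6](O)/[CH:2]=[CH:8]\[NH2:1].[H][H]>>O/[C:6]([NH2:5])=[CH:2]/[CH2:8][NH2:1]`.

Comparing the two sides, C8-Ha and N5-Hb form and Hb-Ha breaks. C6-N5 and C8-C2 each drop to a single bond, and C6-C2 rises to a double bond. Read along the chain, the four atoms N5, C6, C2 and C8 take up the two hydrogens at its two ends.

From these structures the forecaster pictured one cyclic transfer of the two hydrogen atoms to the ends of the chain. It reasoned, mistakenly, that both ends would want a hydrogen with electrophilic character (C8 is itself electrophilic and would want a hydride-like one), and from that premise it concluded that dihydrogen could not split cleanly into a hydride-like and a proton-like end. The forecaster argued that the strong Hb-Ha bond would still have to be broken within that cyclic arrangement, and it judged that this cost would fix the barrier. It expected the basic N5 to reach toward Hb at the start, so that N5-Hb would change before Hb-Ha. The forecaster reasoned that the heavy atoms would move little, and it concluded that the transition state would sit near the middle of the path. It expected the whole change to pass through a single stage with no plateau in between.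

The path can now be followed from the reactant end. For all that comes, energies are given in electronic energy at B3LYP-D3(BJ)/def2-SVP in the gas phase, unless something else is named, and a barrier is counted from the complex of the two partners. By bond order is meant the Wiberg bond order in the IAO basis.

Look at C8-Ha, N5-Hb and Hb-Ha: at 2% of the stretch of the path in which the bonds change the electronic energy at B3LYP-D3(BJ)/def2-SVP in the gas phase is 16.9 kcal/mol above the complex of the two partners, with C8-Ha at 2.40 Å (bond order 0.02), N5-Hb at 1.92 Å (0.07), Hb-Ha at 0.79 Å (0.91).

Where on the path does the transition state lie? The transition state lies at 62% of the stretch of the path in which the bonds change. The blind forecast that the transition state would be central holds: judged by how far the bond changes have come, the transition state is central.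

How high does the energy stand at that point? The calculation gives a barrier of 39.6 kcal/mol in electronic energy above the complex of the two partners at B3LYP-D3(BJ)/def2-SVP in the gas phase. Next to that value stands a barrier of 42.8 kcal/mol in electronic energy above the complex of the two partners at ωB97M-V/def2-TZVP//B3LYP-D3(BJ)/def2-SVP in the gas phase. On the height, the blind forecast of 48.0 kcal/mol for the barrier in electronic energy above the complex of the two partners at B3LYP-D3(BJ)/def2-SVP in the gas phase lies 8.4 kcal/mol over the calculated value.

What of the sequence in N5-Hb and Hb-Ha? N5-Hb reaches half of its change at 63% of the stretch of the path in which the bonds change, and Hb-Ha reaches half of its change at 60% of that stretch. The blind forecast that N5-Hb would change before Hb-Ha along the path stays open: the calculation does not settle it. As to the form of the path, the forecast that the path would run in one stage holds: along the path the bonds change in one stage.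

Returning to C8-Ha, N5-Hb and Hb-Ha, at 96% of the stretch of the path in which the bonds change the electronic energy at B3LYP-D3(BJ)/def2-SVP in the gas phase is 12.5 kcal/mol above the complex of the two partners, with C8-Ha at 1.28 Å (bond order 0.83), N5-Hb at 1.04 Å (0.85), Hb-Ha at 1.54 Å (0.04). The point at 96% of that stretch is not the path's end: its energy stands 18.5 kcal/mol above the minimum at the product end of the path. The calculation assigns the step a reaction energy in electronic energy between the minima at the two ends of the path at B3LYP-D3(BJ)/def2-SVP in the gas phase that comes to -6.0 kcal/mol.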